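`[Rh+2:1]<-1<-2<-3<-4(<-[n:4]5c6cc(ccc6nc(C)c5-c5cccc[cH:6]5)NCC#C)([O:2]C(=[O:5])C)<-[cH-]5[cH]1[cH]4[cH]2[cH]53`

The organic partner is a quinoxaline with a methyl group and, on the adjacent ring carbon, a phenyl group, and with a propargylamino group on its benzo ring; it is bound to Rh1 through ring nitrogen N4: `[Rh+2:1]<-1<-2<-3<-4(<-[n:4]5c6cc(ccc6nc(C)c5-c5cccc[cH:6]5)NCC#C)([O:2]C(=[O:5])C)<-[cH-]5[cH]1[cH]4[cH]2[cH]53>>[Rh+2:1]<-1<-2<-3<-45(<-[O:2]=C([OH:5])C)(<-[cH]6[cH]1[cH]4[cH]2[cH-]63)<-[n:4]1c2c(nc(c1-c1cccc[c:6]51)C)ccc(NCC#C)c2`. The drawing shows a metalation of an aromatic carbon by rhodium, with the proton passed to a bound carboxylate. In the starting complex Rh1 carries cyclopentadienyl and acetate. Behind energies and coordinates stands the neural network potential OrbMol v2. By the drawing, Rh1-C6 and H6-O5 form, and C6-H6 breaks. C6 is an ortho carbon of the phenyl ring, and O5 is the acetate oxygen away from the metal. In the drawing of the end, Rh1, N4, C6 and the carbons linking them make up a new ring, and acetic acid remains on Rh1 through O2.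

The drawing leaves the geometry open. How near to the metal does C6 lie before the step begins? At the start C6 touches Rh1, a contact that is not drawn. Rh1-C6 goes from 2.51 Å through 2.19 Å at the saddle point to 2.01 Å. How far has H6 travelled at the saddle point? C6-H6 goes from 1.09 Å in the reactant form to 1.28 Å in the transition state. At the transition state H6-O5 is 1.38 Å, in the product form 0.98 Å. Does H6 pass along a straight line? At the transition state the angle C6-H6-O5 comes to 167°. Does the hold of the metal on N4 and O2 alter along the way? Rh1-N4 stands at 2.09 Å at the transition state, against 2.09 Å in the reactant form and 2.08 Å in the product form. In the reactant form Rh1-O2 is 2.03 Å, at the transition state 2.07 Å, in the product form 2.14 Å. What angles does the new carbon ligand make at the metal? The angle O2-Rh1-C6 is 100° in the transition structure. The angle N4-Rh1-C6 goes from 77° in the transition state to 78° in the product form.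

OrbMol v2 was fitted to ωB97M-V/def2-TZVPD, and a small network taught at that level on similar steps corrected its electronic energies. The whole holds a single positive charge overall, with no counterion. Barriers start from the starting minimum, as gas-phase electronic energy. The path crosses a saddle point 6.9 kcal/mol above the start. A single initial conformer underlies the barrier. The second minimum sits 12.1 kcal/mol below the first. The product form faces a return barrier of 19.0 kcal/mol. The start is the form with one arm of the carboxylate free, and the cost of reaching it from the chelate is not counted. Electronic energies contain no zero-point energy, while a hydrogen moves in this step. The other steps of the cycle were not calculated.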